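Bonds to make and break, read by atom label off the drawing: `[CH3:4][OH:3].COC(=O)c1ccc(/[CH:6]=[N:1]/C)cc1>>[CH2:4]=[O:3].COC(=O)c1ccc([CH2:6][NH:1]C)cc1`. As drawn, from left to right, this step is an uncatalysed transfer of two hydrogens from an alcohol to an imine. H4-C6 and H3-N1 are new on the product side; H4-C4 and O3-H3 are gone. H4 passes from C4 to C6, and H3 passes from O3 to N1. C4 and C6 trade one hydrogen, and O3 and N1 trade the other. On the left, `[CH3:4][OH:3]` is methanol, with C4 and O3 as its only heavy atoms: C4 carries three hydrogens, H4 among them, and O3 carries H3. The other reactant, `C/[N:1]=[CH:6]/c1ccc(C(=O)OC)cc1`, is an imine. C6 carries one hydrogen and is joined directly to a carbon of a benzene ring. N1 is double-bonded to C6, carries a methyl group and has no bond to the ring. Para to C6 on that ring stands a methyl ester group, joined through its carbonyl carbon. On the right, `[CH2:4]=[O:3]` is formaldehyde: C4 carries two hydrogens, and C4-O3 rises to a double bond. O3 carries no hydrogen here. The other product, `C[NH:1][CH2:6]c1ccc(C(=O)OC)cc1`, is a secondary amine, and in it C6-N1 drops to a single bond. C6 now carries two hydrogens, one of them the former H4, beside its ring carbon. N1 carries the former H3, the methyl group and C6. No formal charge stands on any of the four molecules. A reaction energy is the difference between the separate, relaxed molecules of the two sides; the geometries come from B3LYP-D3(BJ)/def2-SVP and stay the same at both levels; all energies are electronic energies in the gas phase. At B3LYP-D3(BJ)/def2-SVP this step's reaction energy is 2.6 kcal/mol; at ωB97M-V/def2-TZVP it is 2.8 kcal/mol, a shift of +0.2 kcal/mol. In this class, with 168 steps counted, the shift has a median of +1.7 kcal/mol, eight of ten from +0.2 kcal/mol to +2.8 kcal/mol; this step, one of those counted, lies at the lower end of that span. On a further step of the class, the class's rule gives its reaction energy at ωB97M-V/def2-TZVP as the one at B3LYP-D3(BJ)/def2-SVP plus 1.7 kcal/mol; the margin is 1.5 kcal/mol (how far the span above reaches from its median); the margin is on the shift between the two levels alone, not on how accurate either level is. On this step: 2.6 kcal/mol plus 1.7 kcal/mol gives 4.3 kcal/mol; the calculation at ωB97M-V/def2-TZVP has 2.8 kcal/mol; the difference, 1.5 kcal/mol, is inside the margin.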